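How far along its path does the saddle point of this step lie, and does the step go with the other steps of its class?

Let us begin with the structures and read the reaction as drawn: `C/[N:4]=[N+:2](\C)[N-:8]c1c(F)c(F)c(F)c(F)c1F.FC(F)(F)[C:1]#[CH:6]>>C[N:4]1[N:2](C)[N:8](c2c(F)c(F)c(F)c(F)c2F)[C:1](C(F)(F)F)=[CH:6]1`. Look at what sits on the reacting atoms. In the left-hand molecule, three nitrogens stand in a chain: N4, N2 and N8. N4 carries a methyl group and is joined to N2 by a double bond. N2, the middle atom, carries a second methyl group and the formal positive charge. N8 carries the formal negative charge and a pentafluorophenyl group, so the two ring positions next to the carbon bonded to N8 both bear fluorine. In the right-hand molecule, C1 and C6 are joined by a triple bond. C1 carries a trifluoromethyl group, and C6 carries a hydrogen.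

As drawn, from left to right, this step is a 1,3-dipolar cycloaddition of an azimine to an alkyne.

Now follow the atoms across the arrow. The two ends of the nitrogen chain meet the two ends of the alkyne: N4 binds C6, and N8 binds C1. Two bonds form, N4-C6 and N8-C1, and none breaks as drawn. N4-N2 drops to a single bond, and C6-C1 drops from a triple to a double bond. N2-N8 is drawn as a single bond on both sides of the arrow. In the product, N2 and N8 carry no formal charge.

Every group stays on its atom: the methyl groups on N4 and N2, the pentafluorophenyl group on N8, the trifluoromethyl group on C1 and the hydrogen on C6. The product ring runs through N4, N2, N8, C1 and C6. The carbon with the trifluoromethyl group now stands directly beside the nitrogen with the pentafluorophenyl group, and C6 stands beside N4 with its methyl group. At the saddle point, the reacting atoms form a ring of five atoms. A path was followed from that saddle point down to both ends. How far, then, have N4-C6 and N8-C1 come at the saddle point, and how does the step compare with its class?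

How far a bond has come means the share that it has made of its change in Wiberg bond order between the path's two ends; energies are electronic, at B3LYP-D3(BJ)/def2-SVP, in the gas phase, counted from the complex of the two partners. The step has a barrier of 17.0 kcal/mol and a reaction energy of -52.1 kcal/mol. The saddle point in numbers: N4-C6 1.95 Å (bond order 0.42) and N8-C1 2.54 Å (bond order 0.19). At the saddle point the two forming bonds have come 28% of their way on the mean; its class, 158 steps computed alike, has a median of 30%, with eight of ten from 28% to 32%: this step lies at the lower edge of that span, within a point of its end. Halved at the median of their reaction energies, -51.5 kcal/mol, these steps show a median of 29% at the saddle points of the more downhill half and of 30% in the other half: within a point of each other: in this class the two halves do not part; this step is of the more downhill half. Beside two other classes computed alike, from the most downhill on, each with its median reaction energy and the median of how far the bonds have come at its saddle points: this step's class, 158 steps: -51.5 kcal/mol, 30%; a propargyl Claisen-type [3,3]-sigmatropic rearrangement to an allene, 120 steps: -24.9 kcal/mol, 38%; a 1,5-shift of an acyl group between the two oxygens of an enol ester of a 1,3-dicarbonyl compound, 73 steps: +0.3 kcal/mol, 50%. Within 2 points of the median of this step's class: there lie eight of ten or more of its steps, and so much a next step of the class has to allow for.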